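`CC[C:4]1=[CH:5][S:6][C:8](C)(C)[CH:1]=[CH:3]1>>CC/[C:4]([CH:5]=[S:6])=[CH:3]/[CH:1]=[C:8](C)C`

`C[C:8]1(C)[CH:1]=[CH:3][C:4](c2c(F)c(F)c(F)c(F)c2F)=[CH:5][S:6]1>>C[C:8](C)=[CH:1]/[CH:3]=[C:4](/c1c(F)c(F)c(F)c(F)c1F)[CH:5]=[S:6]`

Each of the two reactions drawn here, read from left to right, is a six-electron ring opening of a 2H-thiopyran, in which the bond from sulfur to the saturated ring carbon breaks, to an open-chain thiocarbonyl compound with a cis middle double bond.

The ethyl member and the pentafluorophenyl member share one ring skeleton, which runs S6, C5, C4, C3, C1, C8 and closes back to S6. In each, C8 is the saturated ring carbon and carries two methyl groups, while C5, C3 and C1 each carry one hydrogen. The ring holds two carbon-carbon double bonds, C4-C5 and C1-C3, joined through the single bond C3-C4. In both reactions S6-C8 breaks, and no new bond forms between atoms that were apart. The other changes lie along the chain of six atoms: S6-C5 rises to a double bond, C3-C4 rises to a double bond and C8-C1 rises to a double bond, whereas C4-C5 drops to a single bond and C1-C3 drops to a single bond.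

The members differ in one group, the substituent on C4: an ethyl group in the ethyl member, and in the pentafluorophenyl member a benzene ring bearing five fluorine atoms. C4 is neither end of S6-C8. It is bonded to C5, the neighbour of S6, and it stands three bonds along the ring from C8. Both of its ring bonds change order as drawn. Each product is an open chain with S6 at one end, double-bonded to C5, and C8 with its two methyl groups at the other, and the varied group stays on C4.

Every barrier below is an electronic energy in the gas phase; a barrier means, for both members, the height above the reactant at its lowest located minimum; both levels use one set of geometries, optimised at B3LYP-D3(BJ)/def2-SVP; no lower barrier is named where the two lie within 1.0 kcal/mol.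

The ethyl member's barrier stands at 31.4 kcal/mol and the pentafluorophenyl member's at 30.8 kcal/mol at M06-2X/def2-TZVP, a gap of 0.6 kcal/mol: too close to call.

The ethyl member comes to a barrier of 32.9 kcal/mol at ωB97M-V/def2-TZVP, the pentafluorophenyl member to one of 31.7 kcal/mol; the pentafluorophenyl member's is the lower by 1.2 kcal/mol.

With the change of level the ethyl member's barrier moves by +1.5 kcal/mol and the pentafluorophenyl member's by +0.9 kcal/mol; the pentafluorophenyl member's barrier less the ethyl member's makes a gap of -0.6 kcal/mol before the change and of -1.2 kcal/mol after, a move of 0.6 kcal/mol.

For the 263 pairs counted in this class, which 242 reactions make up, 1.2 kcal/mol is the median size of a barrier's move and 0.2 kcal/mol that of a gap's; eight of ten gaps move by 0.4 kcal/mol or less; the order that is called at M06-2X/def2-TZVP, in 154 pairs, stands at ωB97M-V/def2-TZVP in 148, is turned round in none and is too close to call in 6; the count takes in this pair too.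

With a further pair of the class in view, the gap at M06-2X/def2-TZVP carries over to ωB97M-V/def2-TZVP as it is, within 0.4 kcal/mol in eight cases of ten; against a gap's 0.2 kcal/mol, a barrier's own median move is 1.2 kcal/mol: twice as much or more; how true either level is lies outside these numbers.

The gap of this pair moves by 0.6 kcal/mol, which lies beyond the 0.4 kcal/mol that covers eight cases of ten; at M06-2X/def2-TZVP the two are too close to call; at ωB97M-V/def2-TZVP the pentafluorophenyl member has the lower barrier.

How often such an estimate holds was counted on some computed cases of the class; for further cases it may hold less often.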